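`O=[N:7][N:4]1[CH2:6][CH2:3]1`

C6-N4 and C3-N4 have to break in `O=[N:7][N:4]1[CH2:6][CH2:3]1>>O=[N+:7]=[N-:4].[CH2:6]=[CH2:3]`. No bond is drawn as forming. On the same drawing, C6-C3 rises to a double bond, and N4-N7 rises to a double bond as well. The reactant, `O=[N:7][N:4]1[CH2:6][CH2:3]1`, carries a three-membered ring, and neither product has a ring: one is `[N-:4]=[N+:7]=O`, the other `C=C`. The oxygen stays on N7 throughout the drawing.

As drawn, from left to right, this step is a cheletropic loss of nitrous oxide from an N-nitrosoaziridine.

What has to be known before anyone quotes a barrier for this change? How high does the saddle point lie, and in which kind of energy? Counted from where, and computed how? Is there one number at all, or several that all describe the same saddle point?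

A convention has to come first: what follows is electronic energy at ωB97M-V/def2-TZVP on geometries from B3LYP-D3(BJ)/def2-SVP in the gas phase wherever nothing else is named, with each barrier counted from the reactant at its lowest located minimum. On that footing the saddle point stands at a barrier of 29.3 kcal/mol in electronic energy above the reactant at its lowest located minimum at ωB97M-V/def2-TZVP//B3LYP-D3(BJ)/def2-SVP in the gas phase.

That figure holds the electronic energy alone. What does the zero-point energy do to it? The calculation has a barrier of 27.2 kcal/mol in electronic energy with zero-point energy above the reactant at its lowest located minimum at ωB97M-V/def2-TZVP//B3LYP-D3(BJ)/def2-SVP in the gas phase. And once heat enters the count? Next in line stands a barrier of 27.3 kcal/mol in enthalpy above the reactant at its lowest located minimum at ωB97M-V/def2-TZVP//B3LYP-D3(BJ)/def2-SVP in the gas phase. What remains when the quantity asked about is a free energy? The saddle point lies at a barrier of 27.0 kcal/mol in free energy (harmonic, 1 atm) above the reactant at its lowest located minimum at ωB97M-V/def2-TZVP//B3LYP-D3(BJ)/def2-SVP in the gas phase. Does the handling of the low modes touch this figure? The computed value is a barrier of 27.0 kcal/mol in free energy (low modes after Grimme, 1 atm) above the reactant at its lowest located minimum at ωB97M-V/def2-TZVP//B3LYP-D3(BJ)/def2-SVP in the gas phase.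

One choice is still open. A standard state is the reference concentration or pressure to which a free energy is referred, and for dissolved species that reference is a fixed molar concentration. The harmonic treatment then comes to a barrier of 27.0 kcal/mol in free energy (harmonic, 1 M) above the reactant at its lowest located minimum at ωB97M-V/def2-TZVP//B3LYP-D3(BJ)/def2-SVP in the gas phase. With the low modes after Grimme, the step stands at a barrier of 27.0 kcal/mol in free energy (low modes after Grimme, 1 M) above the reactant at its lowest located minimum at ωB97M-V/def2-TZVP//B3LYP-D3(BJ)/def2-SVP in the gas phase.

All of these figures rest on one set of structures. What happens if the saddle point and the minima stay where they are, and only the method that evaluates their energies is exchanged? Side by side, the barrier in electronic energy above the reactant at its lowest located minimum in the gas phase, always with the saddle point and the minima on both sides as optimised at B3LYP-D3(BJ)/def2-SVP, comes to 25.6 kcal/mol at B3LYP-D3(BJ)/def2-SVP, 23.6 kcal/mol at B3LYP/6-31G(d), 23.1 kcal/mol at B3LYP-D3(BJ)/6-31G(d) and 29.3 kcal/mol at ωB97M-V/def2-TZVP.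

How far does each of the two smaller basis-set evaluations stand from the level that supplied the geometries? Taking the first pairing, set against B3LYP-D3(BJ)/def2-SVP, B3LYP/6-31G(d)//B3LYP-D3(BJ)/def2-SVP lowers the barrier, counted from the reactant at its lowest located minimum, by 2.0 kcal/mol, both in electronic energy in the gas phase (this shift includes the effect of dropping the dispersion correction). In the second pairing, set against B3LYP-D3(BJ)/def2-SVP, B3LYP-D3(BJ)/6-31G(d)//B3LYP-D3(BJ)/def2-SVP lowers the barrier, counted from the reactant at its lowest located minimum, by 2.5 kcal/mol, both in electronic energy in the gas phase.

One question is left: where does the step lead, once the ring has gone? The step has a reaction energy of -26.1 kcal/mol in electronic energy between the minima at the two ends of the path at B3LYP-D3(BJ)/def2-SVP in the gas phase. The path ends with a reaction energy of -23.5 kcal/mol in electronic energy between the minima at the two ends of the path at ωB97M-V/def2-TZVP//B3LYP-D3(BJ)/def2-SVP in the gas phase.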